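What does this step build from its two molecules, and what does its reaction energy come to?

Start with the drawing: `[N-:7]=[N+:9]=[O:5].COc1ccc(C[C:4]#[CH:6])cc1>>COc1ccc(C[c:4]2[n:7][n:9][o:5][cH:6]2)cc1`. The step drawn here, read from left to right, is a 1,3-dipolar cycloaddition of nitrous oxide to an alkyne. On the left stand two molecules. The alkyne `[CH:6]#[C:4]Cc1ccc(OC)cc1` has two different ends: C6 carries a hydrogen, and C4 carries a methylene group, which links it to a para-methoxyphenyl group. Nitrous oxide, `[N-:7]=[N+:9]=[O:5]`, is a chain of three atoms, N7, N9 and O5, with N9 in the middle. As drawn, N9 carries a positive formal charge, N7 a negative one, and O5 is the uncharged end of the chain.

On the right stands one molecule, `COc1ccc(C[c:4]2[cH:6][o:5][n:9][n:7]2)cc1`, whose new ring has five members: one oxygen, two nitrogens and two carbons. Two bonds form, each joining an end of the chain to an end of the triple bond: O5-C6 is a new bond at the hydrogen-bearing carbon, and N7-C4 is a new bond at the carbon with the methylene group. The triple bond C6-C4 drops to a double bond in the ring as drawn. O5-N9, drawn double on the left, drops to a single bond. The product is drawn with no formal charges.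

A reaction energy here is the product side's energy less the reactant side's, taken between the separate, relaxed molecules of the two sides; throughout this class two molecules become one; a single level serves throughout, B3LYP-D3(BJ)/def2-SVP in the gas phase, for geometries and harmonic frequencies too. In electronic energy the reaction energy is -45.2 kcal/mol, with zero-point energy -41.3 kcal/mol: this step's correction comes to +3.9 kcal/mol. Every vibration keeps some energy even at absolute zero, its zero-point energy; where two molecules join, part of their translation and rotation turns into new vibrations, which add to the product side's zero-point energy. Class aside, over 22,029 computed steps in which two molecules become one, none larger than 28 non-hydrogen atoms, the corrections have their median at +4.5 kcal/mol; +3.4 kcal/mol to +5.6 kcal/mol holds four in five; for a step whose class is not counted, that gives: electronic reaction energy plus 4.5 kcal/mol, margin 1.1 kcal/mol. That count is mostly of cycloadditions, though, and a whole class of any kind can lie outside its margin. Among 56 counted steps of this class the median correction is +3.5 kcal/mol; +3.2 kcal/mol to +3.9 kcal/mol holds four in five; this step's own correction lies at the upper end of that range. With the class known, add 3.5 kcal/mol to a further step's electronic reaction energy to get the one with zero-point energy, with a margin of 0.4 kcal/mol, as far as that range reaches from the median; neither margin says how accurate a reaction energy is at this level: each measures the spread of the correction. For this step the coarser estimate is -40.7 kcal/mol, the computed value -41.3 kcal/mol: 0.6 kcal/mol away, inside the coarser rule's margin of 1.1 kcal/mol. With the class's median instead, -45.2 kcal/mol plus 3.5 kcal/mol makes -41.7 kcal/mol, 0.4 kcal/mol away from the computed -41.3 kcal/mol, inside the class's margin of 0.4 kcal/mol; on this step the class's rule is the closer of the two.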